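`O[C:1]([C:5](=[O:7])[NH2:8])=[CH2:6]`

Four atoms make up the ring in which the bonds change at the saddle point: N8, C5, C1 and C6. In the starting amide `O[C:1]([C:5](=[O:7])[NH2:8])=[CH2:6]`, the amino nitrogen N8 sits on the carbonyl carbon C5, C5 is joined to C1, and C1 bears a hydroxyl group and a double bond to the methylene carbon C6.

What has to happen to reach `O[C:1](=[C:5]=[O:7])[CH2:6][NH2:8]`? The amino group moves from one end of the three-carbon chain to the other. N8-C6 forms and C5-N8 breaks. C1-C6 drops to a single bond, and C5-C1 rises to a double bond. C5 keeps its oxygen O7 and ends with two double bonds, one to C1 and one to O7. The whole step is `O[C:1]([C:5](=[O:7])[NH2:8])=[CH2:6]>>O[C:1](=[C:5]=[O:7])[CH2:6][NH2:8]`.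

Which calculation located this four-membered saddle point, and how are its energies counted? For everything below, the level is B3LYP-D3(BJ)/def2-SVP in the gas phase and the energies are given in electronic energy, unless something else is named; a barrier is counted from the minimum at the reactant end of the path. The saddle point and the minima on both sides of it were optimised there, and each of the other two levels is a single point on those geometries.

Two things are open. How high is the climb to the saddle point? And how much does that number move when the level changes while the geometries stay as they are?

The shifts come first. For the first of the other levels, the calculation gives this result: set against B3LYP-D3(BJ)/def2-SVP, M06-2X/def2-TZVP//B3LYP-D3(BJ)/def2-SVP raises the barrier, counted from the minimum at the reactant end of the path, by 1.8 kcal/mol, both in electronic energy in the gas phase.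

What does the second of the other levels do to the same climb? Here the calculation finds that, set against B3LYP-D3(BJ)/def2-SVP, ωB97M-V/def2-TZVP//B3LYP-D3(BJ)/def2-SVP moves the barrier, counted from the minimum at the reactant end of the path, by 1.0 kcal/mol, which counts as about the same, both in electronic energy in the gas phase.

Now the barriers themselves, in the same order of levels. According to the calculations, the barrier in electronic energy above the minimum at the reactant end of the path in the gas phase, always with the saddle point and the minima on both sides as optimised at B3LYP-D3(BJ)/def2-SVP, comes to 74.9 kcal/mol at B3LYP-D3(BJ)/def2-SVP, 76.6 kcal/mol at M06-2X/def2-TZVP and 75.8 kcal/mol at ωB97M-V/def2-TZVP.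

There remains the question of where the product minimum lies against the starting amide. At the geometry's own level the calculation gives a reaction energy of 43.7 kcal/mol in electronic energy between the minima at the two ends of the path at B3LYP-D3(BJ)/def2-SVP in the gas phase. The next level gives a reaction energy of 40.6 kcal/mol in electronic energy between the minima at the two ends of the path at M06-2X/def2-TZVP//B3LYP-D3(BJ)/def2-SVP in the gas phase. The third level gives a reaction energy of 41.0 kcal/mol in electronic energy between the minima at the two ends of the path at ωB97M-V/def2-TZVP//B3LYP-D3(BJ)/def2-SVP in the gas phase.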